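Look first at what sits on and next to the reacting atoms in `CC(=O)O/[CH:5]=[CH:2]/[CH2:6][O:1][C:4](C)=[CH2:7]>>CC(=O)O[C@H:5]([CH2:7][C:4](C)=[O:1])[CH:2]=[CH2:6]`. The reactant is an open chain. C5 carries an acetoxy group and a double bond to C2. C2 is joined to the methylene carbon C6, and C6 to the ether oxygen O1. O1 is bonded in turn to C4, which carries a methyl group and a double bond to the methylene end C7. As drawn, from left to right, this step is a Claisen-type [3,3]-sigmatropic rearrangement of an allyl vinyl or allyl aryl ether, sulfide or amine. Which bonds change? C7-C5 forms, joining the methylene end to the carbon that bears the acetoxy group. O1-C6 breaks, which cuts the ether link. C4-O1 rises to a double bond and C7-C4 drops to a single bond. C6-C2 rises to a double bond and C2-C5 drops to a single bond. How are these atoms arranged at the saddle point? O1, C4, C7, C5, C2 and C6 form a ring of six atoms, in a chair. And what is new in the product? You now have a ketone at C4, and C5 bears a vinyl group made up of C2 and C6. B3LYP-D3(BJ)/def2-SVP, gas phase, for energies, geometries and harmonic frequencies alike; in this class one molecule passes through the saddle point, and both barriers count from the reactant at its lowest located minimum. To the electronic barrier is added the change in zero-point energy, the energy that a molecule's vibrations keep even at absolute zero. This step's barrier is 26.3 kcal/mol in electronic energy and 24.9 kcal/mol with zero-point energy: a correction of -1.4 kcal/mol. 2,211 steps of the class are counted: their median correction is -1.4 kcal/mol, and four of five run from -1.8 kcal/mol to -0.9 kcal/mol; this step's correction lies inside that range. An estimate for a further step of the class: its electronic barrier with 1.4 kcal/mol taken off, give or take 0.5 kcal/mol; at least four counted steps in five bear that out. Applied here the rule yields 24.9 kcal/mol, the calculation 24.9 kcal/mol; that leaves 0.0 kcal/mol, which is inside the margin.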